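Student: When this ylide meets this alkyne, which bonds change, and how does the path run?

Tutor: Good question; let us read the drawing before any number comes in. Here is the step as drawn: `[CH2:4]=[NH+:1][CH2-:6].CCOC(=O)C[C:8]#[CH:2]>>CCOC(=O)C[C:8]1=[CH:2][CH2:4][NH:1][CH2:6]1`.

On the left stands the ylide, three heavy atoms in a row: C4, N1 and C6. N1 carries a hydrogen and the positive charge. C4 is a methylene end, joined to N1 by a double bond. C6 is the other methylene end, joined to N1 by a single bond, and it carries the negative charge. Next to it stands the alkyne. C2 is its terminal carbon and bears a single hydrogen. C8 bears a methylene group, and that methylene is joined to the carbonyl carbon of an ethyl ester group. So the ester group sits one carbon away from C8, and C2 has no group beyond its hydrogen.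

On the right of the arrow the two molecules have become one, with a ring of five atoms. Read around that ring: C8, C2, C4, N1, C6, and back to C8. The ester side chain still hangs on C8, and N1 is now a neutral nitrogen with its hydrogen. Two bonds form: C4-C2 closes one side of the ring, and C6-C8 closes the other. C4-N1 drops to a single bond. The triple bond between C2 and C8 is a double bond in the ring as drawn.

As drawn, from left to right, this step is a 1,3-dipolar cycloaddition of an azomethine ylide to an alkyne.

Now to the calculation. What follows is electronic energy at B3LYP-D3(BJ)/def2-SVP in the gas phase, with each barrier counted from the complex of the two partners, wherever nothing else is named. The bond orders are of Wiberg's kind, in the IAO basis.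

Where does the transition state lie? The transition state is reached at 25% of the stretch of the path in which the bonds change.

How high does it stand? The climb there comes to a barrier of 3.1 kcal/mol at B3LYP-D3(BJ)/def2-SVP in the gas phase, in electronic energy, above the complex of the two partners. Beside that stands a barrier of 3.9 kcal/mol at ωB97M-V/def2-TZVP//B3LYP-D3(BJ)/def2-SVP in the gas phase, in electronic energy, above the complex of the two partners.

How far have the bond changes come at that point? Judged by how far the bond changes have come at the transition state, 17% on average (under 40% early, over 60% late), the transition state is early; the per cent of the stretch says where it lies on the way, which is another measure.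

Now look at the pairs C4, C2 and C6, C8: at 50% of the stretch of the path in which the bonds change, the electronic energy at B3LYP-D3(BJ)/def2-SVP in the gas phase is 4.5 kcal/mol below the complex of the two partners, with C4-C2 at 2.22 Å (bond order 0.52), C6-C8 at 2.22 Å (0.49).

Do the two new bonds change one after the other, or as a pair? Along the path C4-C2 and C6-C8 change together.

Look again at C4-C2 and C6-C8: at 99% of the stretch of the path in which the bonds change, the electronic energy at B3LYP-D3(BJ)/def2-SVP in the gas phase is 66.0 kcal/mol below the complex of the two partners, with C4-C2 at 1.63 Å (bond order 0.96), C6-C8 at 1.62 Å (0.95).

The point at 99% of that stretch is not the path's end: its energy stands 14.2 kcal/mol above the minimum at the product end of the path. The step as a whole has a -80.2 kcal/mol reaction energy at B3LYP-D3(BJ)/def2-SVP in the gas phase, in electronic energy, between the minima at the two ends of the path.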